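Start with what the forecaster could see, and what it could not. It had the structures, the bonds that change, the level, the medium and the question. It had no number of the calculation: no energy, no distance, no bond order. So let us look at the same drawing, and you judge only from that.

Here is the step as drawn: `O=[C:3]1[CH:6]=[C:1](Cl)[C@@H:2]1F>>O=[C:3]=[CH:6]/[C:1](Cl)=[CH:2]/F`. What do you see on the left? A ring of four atoms: the carbonyl carbon C3, then C6, then C1 with its chlorine, then C2 with its fluorine and one hydrogen, and C2 is bonded back to C3. C6 and C1 share the double bond of the ring. What do you see on the right? An open chain with no ring at all. The oxygen stays on C3, C3 is doubly bonded to C6, and C6 is joined to C1. C1 carries the chlorine and is doubly bonded to C2, the carbon with the fluorine.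

As drawn, from left to right, this step is an electrocyclic ring opening of a cyclobutenone to a vinylketene.

Which bonds does that touch? C3-C2 breaks. C3-C6 rises to a double bond, C1-C2 rises to a double bond, and C6-C1 drops to a single bond.

What should such an opening cost? The forecaster reasoned that the cost would lie in stretching C3-C2 and in twisting the end groups. The growing conjugation of the vinylketene should offset part of it. The forecaster argued that C3 would turn into a ketene carbon and that this should make the break easier. The forecaster thought that the fluorine on C2 would rotate outward and that this turn would lower the barrier. From that balance the forecaster inferred a figure for the barrier.

And the transition state? The forecaster expected C3-C2 to be stretched clearly beyond its length in the reactant, but it expected the bond to be still far from broken. The forecaster guessed a distance for that bond. The end groups should be partly rotated at that point. The transition state should lie in the middle of the path.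

What does the calculation say? Begin with the bond that breaks. The optimised structures have a C3-C2 distance of 1.57 Å at the reactant end of the path and a C3-C2 distance of 2.10 Å at the transition state. The forecast of 2.05 Å for C3-C2 was 0.05 Å too short, which counts as a hit.

Two further measures help here: bond orders are Wiberg bond orders in the IAO basis and charges are IAO charges, at B3LYP-D3(BJ)/def2-SVP. How far has each bond come? The breaking bond stands at a C3-C2 bond order of 0.40 at the transition state. Toward the ketene end the calculation has a C3-C6 bond order of 1.32, and toward the fluorine end a C1-C2 bond order of 1.29. Between those two you read a C6-C1 bond order of 1.38. C3-C2 has covered 57% of the way to its product bond order. Where on the path does that place the saddle point? The blind forecast that the transition state would be central holds: the transition state is central. And the course of the bonds? Along the path the bonds change in one stage.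

Which charges stand at the two ends of the breaking bond? You find 0.36 e on C3 at the reactant end of the path and 0.38 e on C3 at the transition state. Across the bond you find 0.13 e on C2 at the reactant end of the path and 0.06 e on C2 at the transition state.

Now to the energies. Energies are given in electronic energy at ωB97M-V/def2-TZVP//B3LYP-D3(BJ)/def2-SVP in the gas phase, unless something else is named, and a barrier is counted from the minimum at the reactant end of the path. What does the opening cost from end to end? The calculation has a 0.3 kcal/mol reaction energy in electronic energy between the minima at the two ends of the path at ωB97M-V/def2-TZVP//B3LYP-D3(BJ)/def2-SVP in the gas phase.

Does the medium move the barrier? Take toluene, with two models. Going from the gas phase to a conductor-like polarizable continuum model of toluene at B3LYP-D3(BJ)/def2-SVP, in electronic energy, moves the barrier, counted from the reactant at its lowest located minimum, by 0.9 kcal/mol, which counts as about the same. Going from the gas phase to the SMD (solvation model based on density) continuum model of toluene at B3LYP-D3(BJ)/def2-SVP, in electronic energy, raises the barrier, counted from the reactant at its lowest located minimum, by 1.6 kcal/mol. Then take acetonitrile, again with two models. Going from the gas phase to a conductor-like polarizable continuum model of acetonitrile at B3LYP-D3(BJ)/def2-SVP, in electronic energy, raises the barrier, counted from the reactant at its lowest located minimum, by 1.6 kcal/mol. Going from the gas phase to the SMD (solvation model based on density) continuum model of acetonitrile at B3LYP-D3(BJ)/def2-SVP, in electronic energy, raises the barrier, counted from the reactant at its lowest located minimum, by 2.3 kcal/mol.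

How high is the barrier itself? Keeping the structures of the saddle point and of the minima on both sides as B3LYP-D3(BJ)/def2-SVP gave them, the barrier in electronic energy above the minimum at the reactant end of the path in the gas phase is 21.0 kcal/mol at B3LYP-D3(BJ)/def2-SVP, 24.3 kcal/mol at M06-2X/6-311+G(d,p), 23.0 kcal/mol at PBE0-D3(BJ)/def2-TZVP, 25.0 kcal/mol at ωB97X-D/def2-TZVP and 24.9 kcal/mol at ωB97M-V/def2-TZVP. The blind forecast of 24.0 kcal/mol for the barrier in electronic energy above the minimum at the reactant end of the path at ωB97M-V/def2-TZVP//B3LYP-D3(BJ)/def2-SVP in the gas phase was 0.9 kcal/mol too low, which counts as a hit.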